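`C[CH:2]=O.C/[C:5](O)=[C:6](/N)O`

I start with the ring. At the saddle point the reacting atoms C2, H2, C6 and C5 form a ring of four atoms. I check that against the drawn molecules. One is `C[CH:2]=O`, where C2 is the carbonyl carbon and carries H2. Its partner is `C/[C:5](O)=[C:6](/N)O`, with a double bond between C5 and C6. C5 bears a methyl group and a hydroxyl group. C6 bears an amino group and a hydroxyl group.

Now the bonds. C2-H2 breaks. C5-C2 forms, so the acetyl carbon ends up on C5. C6-H2 forms, so the hydrogen ends up on C6. C6-C5 drops to a single bond. That gives `C[C:2](=O)[C:5](C)(O)[CH:6](N)O`. Two bonds form, one breaks. I am satisfied with the bookkeeping and move on.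

The structures of the saddle point and of the minima on both sides were optimised at B3LYP-D3(BJ)/def2-SVP. Every other level is a single point on those structures. What I need next is an energy, and a convention for it: unless something else is named, an energy here is an electronic energy at B3LYP-D3(BJ)/def2-SVP in the gas phase, and a barrier is counted from the separated molecules.

My questions are these. What does the dispersion term do to this barrier? What does going to each of the two other levels do to it? How high is the barrier at each level?

I take the dispersion term before anything else: at B3LYP-D3(BJ)/def2-SVP, in electronic energy, the D3(BJ) dispersion term lowers the barrier, counted from the separated molecules, by 6.8 kcal/mol.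

Next level. Set against B3LYP-D3(BJ)/def2-SVP, M06-2X/def2-TZVP//B3LYP-D3(BJ)/def2-SVP raises the barrier, counted from the separated molecules, by 7.7 kcal/mol, both in electronic energy in the gas phase.

Then the remaining one. Set against B3LYP-D3(BJ)/def2-SVP, ωB97M-V/def2-TZVP//B3LYP-D3(BJ)/def2-SVP raises the barrier, counted from the separated molecules, by 5.8 kcal/mol, both in electronic energy in the gas phase.

The shifts are down. Now I want the barriers themselves, side by side for this one saddle point: keeping the structures of the saddle point and of the minima on both sides as B3LYP-D3(BJ)/def2-SVP gave them, the barrier in electronic energy above the separated molecules in the gas phase is 20.6 kcal/mol at B3LYP-D3(BJ)/def2-SVP, 27.4 kcal/mol at B3LYP/def2-SVP, 28.3 kcal/mol at M06-2X/def2-TZVP and 26.4 kcal/mol at ωB97M-V/def2-TZVP.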